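What does the reaction `O=[c:1]1[o:9][c:6](-c2ccccc2)[n:3][n:5]1-c1ccncc1>>O=[C:1]=[O:9].c1ccc([C:6]#[N+:3][N-:5]c2ccncc2)cc1` do to its bonds, and how high is the barrier of this step? A phenyl group sits on C6 and a pyridyl group sits on N5, bonded through the ring carbon opposite the pyridine nitrogen. C1 carries an exocyclic carbonyl oxygen, and O9 stands beside it, between C1 and C6. N3 bears no substituent: its two neighbours are C6 and N5. The step drawn here, read from left to right, is a loss of carbon dioxide from a 1,3,4-oxadiazol-2(3H)-one to a nitrile imine.

The reactant is one neutral molecule built on a five-membered ring of two carbons and three heteroatoms, running C1, O9, C6, N3, N5 and closing back to C1. As written, the ring has a double bond between C6 and N3, while O9 is singly bonded to C1 and to C6. Two bonds break, C6-O9 and N5-C1, and these are the two ring bonds that separate the ring into two fragments. One fragment holds C1, O9 and the exocyclic oxygen. The other holds C6, N3 and N5 with the phenyl and pyridyl groups. In the same step, C1-O9 rises to a double bond and C6-N3 rises to a triple bond. The bond between the two ring nitrogens stays in place, and the phenyl and pyridyl rings are the same on both sides of the arrow. One molecule thus gives two. C1 now bears two doubly bonded oxygens as carbon dioxide. The open-chain nitrile imine has C6 bearing the phenyl group and a triple bond to N3, with a formal positive charge on N3 and a formal negative charge on N5, which keeps the pyridyl group.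

Counted from the reactant at its lowest located minimum; in this class one molecule passes through the saddle point; all at B3LYP-D3(BJ)/def2-SVP, geometries and harmonic frequencies too, as an ideal gas at 298.15 K and 1 atm. From electronic to Gibbs free energy a barrier adds three changes: zero-point energy, thermal enthalpy, and entropy times minus the temperature. In electronic energy 52.8 kcal/mol, in free energy 47.8 kcal/mol: this reaction's correction comes to -5.0 kcal/mol. By itself the entropy term is -2.5 kcal/mol: on one molecule's way to the saddle point, translation and nearly all rotation stay as they were. 83 reactions of the class are counted: their median correction is -5.0 kcal/mol, and four of five run from -5.7 kcal/mol to -4.2 kcal/mol; here it lies inside that range. A margin of 0.8 kcal/mol around the electronic barrier less 5.0 kcal/mol took in at least four in five of these reactions: keep it for a further reaction. Here: 52.8 kcal/mol less 5.0 kcal/mol leaves 47.8 kcal/mol, against 47.8 kcal/mol computed: 0.0 kcal/mol apart, inside the margin.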